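At the reactant end of the path no bond has started to change, and two molecules are present: the azine `c1cnncn1` and the alkene `C=CC(=O)C(C)C`. With its reacting atoms labelled, the whole change is `[cH:2]1[cH:8][n:7][n:5][cH:11][n:1]1.CC(C)C(=O)[CH:4]=[CH2:10]>>CC(C)C(=O)[C@@H:4]1[C@H:11]2[N:5]=[N:7][C@H:8]([CH:2]=[N:1]2)[CH2:10]1`. As drawn, from left to right, this step is a Diels-Alder reaction of an azine with an alkene.

The azine is a six-membered ring of three nitrogen and three carbon atoms. Going round it, the atoms run C2, C8, N7, N5, C11, N1 and back to C2. N5 and N7 are neighbours, and N1 stands apart from them, between C11 and C2. Each of the ring carbons C2, C8 and C11 carries one hydrogen, and the ring bears no other substituent. C8 has N7 and C2 as its ring neighbours, whereas C11 lies between two nitrogen atoms, N5 and N1. The alkene is a vinyl ketone. C10 is its methylene end, with two hydrogens, and it is double-bonded to C4. C4 carries one hydrogen and the isobutyryl group, a carbonyl group whose carbon stands directly on C4 and whose other side bears an isopropyl group.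

Two bonds form in this step. C8-C10 joins the methylene end to the ring carbon next to N7, and C11-C4 joins the carbon bearing the isobutyryl group to the ring carbon between N5 and N1. No bond breaks as drawn; the remaining changes are changes of order. In the azine, C8-N7, N5-C11, C2-C8 and C11-N1 each drop to a single bond, N7-N5 rises to a double bond, and C2-N1 rises to a double bond. In the alkene, C10-C4 drops to a single bond. The isobutyryl group stands on C4 in the product just as it does in the alkene.

The product `CC(C)C(=O)[C@H:4]1[CH2:10][C@H:8]2[CH:2]=[N:1][C@@H:11]1[N:5]=[N:7]2` is a bridged bicycle. C8 and C11 are its bridgeheads, each with one hydrogen, and three bridges of two atoms join them: N7 and N5, doubly bonded to each other; C2 and N1, also doubly bonded; and C10 and C4, singly bonded. One new six-membered ring runs through C8, C10, C4, C11, N5 and N7, and a second through C8, C10, C4, C11, N1 and C2. All three nitrogen atoms of the azine remain in the product. In the transition state the carbonyl of the isobutyryl group is s-cis to the reacting C10-C4 double bond.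

At B3LYP-D3(BJ)/def2-SVP in the gas phase: electronic energies, counted from the complex of the two partners; a bond's progress is the share made of its change in Wiberg bond order between the path's two ends. This step's barrier is 20.6 kcal/mol and its reaction energy -8.3 kcal/mol. The saddle point in numbers: C8-C10 2.04 Å (bond order 0.46) and C11-C4 2.23 Å (bond order 0.34). At the saddle point the two forming bonds have come 42% of their way on the mean; its class, 210 steps computed alike, has a median of 42%, with eight of ten from 39% to 44%: this step lies inside that span. Cut in two at their median reaction energy, -7.0 kcal/mol, these steps part so: the more downhill half has its saddle points at a median of 41%, the other half at 43%: in this class the bonds have come less far at the saddle points of the more downhill steps; this step is of the more downhill half. Three classes computed alike, in the order of their median reaction energies, each with that median and with the median of how far the bonds have come at its saddle points: a 1,3-dipolar cycloaddition of an azomethine ylide to an alkyne, 123 steps: -67.2 kcal/mol, 21%; a 1,3-dipolar cycloaddition of a sulfine (a thiocarbonyl oxide) to an alkene, 299 steps: -30.6 kcal/mol, 37%; this step's class, 210 steps: -7.0 kcal/mol, 42%. Within 3 points of the median of this step's class: there lie eight of ten or more of its steps, and so much a next step of the class has to allow for; less far the more downhill that next step is. For steps of this kind the more reliable ωB97M-V/def2-TZVP puts the reaction energy about 6 kcal/mol lower than B3LYP-D3(BJ)/def2-SVP does, which would make it about -14 kcal/mol for this step. At ωB97M-V/def2-TZVP the median reaction energy for this step's class would be about -13 kcal/mol in place of -7.0 kcal/mol. At ωB97M-V/def2-TZVP the median reaction energy for the 1,3-dipolar cycloaddition of a sulfine to an alkene would be about -27 kcal/mol in place of -30.6 kcal/mol.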